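`CC(=O)OC[N+:8](=[CH2:9])[B-:2](F)(F)[CH2:3]/[CH:1]=[CH:5]/C`

I start with the ring. At the saddle point six reacting atoms make it up: B2, C3, C1, C5, C9 and N8. Its shape there is a boat.

Now the step as drawn: `CC(=O)OC[N+:8](=[CH2:9])[B-:2](F)(F)[CH2:3]/[CH:1]=[CH:5]/C>>CC(=O)OC[N:8]([CH2:9][C@H:5](C)[CH:1]=[CH2:3])[B:2](F)F`.

I read the left side. B2 carries two fluorines, a formal minus charge and the chain through C3. N8 carries a formal plus charge, a double bond to C9 and a methylene group that holds the acetate ester. The chain has a double bond between C1 and C5, and C5 holds a methyl group.

I read the right side. C5 is now joined to C9. C3 has left boron and stands at the end of a vinyl group. So one bond forms and one breaks. C5-C9 forms. C3-B2 breaks. C1-C3 rises to a double bond. C5-C1 drops to a single bond. N8-C9 drops to a single bond. I have the bookkeeping, and I move on.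

As drawn, from left to right, this step is a transfer of the allyl group from boron to the imine carbon within the adduct of an allylborane with an imine, over a ring of six, giving an aminoborane.

The saddle point and the minima on both sides were optimised at B3LYP-D3(BJ)/def2-SVP. Every other level here is a single point on those structures. I have two open questions. What does each other level do to the barrier? And how high is the barrier at each one?

I need energies now. The level is B3LYP-D3(BJ)/def2-SVP in the gas phase, the energies are given in electronic energy and a barrier is counted from the reactant at its lowest located minimum, unless something else is named.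

I take the shifts one at a time, and I begin with a change of basis set alone. Going from B3LYP-D3(BJ)/def2-SVP to B3LYP-D3(BJ)/6-31G(d)//B3LYP-D3(BJ)/def2-SVP, in electronic energy in the gas phase, moves the barrier, counted from the reactant at its lowest located minimum, by 0.3 kcal/mol: the two values count as about the same.

I change the name of the method next. Going from B3LYP-D3(BJ)/def2-SVP to M06-2X/6-311+G(d,p)//B3LYP-D3(BJ)/def2-SVP, in electronic energy in the gas phase, raises the barrier, counted from the reactant at its lowest located minimum, by 2.2 kcal/mol.

I keep that name and take its other basis set. Going from B3LYP-D3(BJ)/def2-SVP to M06-2X/def2-TZVP//B3LYP-D3(BJ)/def2-SVP, in electronic energy in the gas phase, raises the barrier, counted from the reactant at its lowest located minimum, by 2.4 kcal/mol.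

One name remains on my list. Going from B3LYP-D3(BJ)/def2-SVP to PBE0-D3(BJ)/def2-TZVP//B3LYP-D3(BJ)/def2-SVP, in electronic energy in the gas phase, moves the barrier, counted from the reactant at its lowest located minimum, by 0.9 kcal/mol: the two values count as about the same.

That settles the first question, so I turn to the barriers, in the same order. One set of structures, the saddle point and the minima on both sides as optimised at B3LYP-D3(BJ)/def2-SVP, gives a barrier in electronic energy above the reactant at its lowest located minimum in the gas phase of 10.4 kcal/mol at B3LYP-D3(BJ)/def2-SVP, 10.1 kcal/mol at B3LYP-D3(BJ)/6-31G(d), 12.6 kcal/mol at M06-2X/6-311+G(d,p), 12.8 kcal/mol at M06-2X/def2-TZVP and 9.5 kcal/mol at PBE0-D3(BJ)/def2-TZVP.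

One question is left. What separates the two ends of the step, from the left side to the right side?

I begin with a reaction energy of -26.8 kcal/mol in electronic energy between the reactant and the product, each at its lowest located minimum at B3LYP-D3(BJ)/def2-SVP in the gas phase. Next comes a reaction energy of -27.3 kcal/mol in electronic energy between the reactant and the product, each at its lowest located minimum at B3LYP-D3(BJ)/6-31G(d)//B3LYP-D3(BJ)/def2-SVP in the gas phase. I write down a reaction energy of -27.7 kcal/mol in electronic energy between the reactant and the product, each at its lowest located minimum at M06-2X/6-311+G(d,p)//B3LYP-D3(BJ)/def2-SVP in the gas phase. Beside it I place a reaction energy of -28.6 kcal/mol in electronic energy between the reactant and the product, each at its lowest located minimum at M06-2X/def2-TZVP//B3LYP-D3(BJ)/def2-SVP in the gas phase. My list closes with a reaction energy of -28.5 kcal/mol in electronic energy between the reactant and the product, each at its lowest located minimum at PBE0-D3(BJ)/def2-TZVP//B3LYP-D3(BJ)/def2-SVP in the gas phase.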